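`FC(F)(F)[C:9]1=[N:7][C@H:1](c2ccccn2)[CH2:2]1>>FC(F)(F)[C:9](/[N:7]=[CH:1]/c1ccccn1)=[CH2:2]`

`CCC(=O)[C@H:1]1[CH2:2][C:9](C(F)(F)F)=[N:7]1>>CCC(=O)/[CH:1]=[N:7]/[C:9](C(F)(F)F)=[CH2:2]`

The two reactions drawn here belong to one class: read from left to right, each is a four-electron ring opening of a 1-azetine.

What stays the same in both reactions is the core of the reactant: a four-membered ring of three carbon atoms and one nitrogen atom, with a carbon-nitrogen double bond in the ring and a trifluoromethyl group on the carbon of that double bond. In the labels of the drawing, C9 carries the trifluoromethyl group and is joined to N7 by the double bond and to the methylene carbon C2 by a single bond, while C1 stands between C2 and N7 and bears one hydrogen. In both reactions C2-C1 breaks and no bond forms. N7-C1 rises to a double bond, C2-C9 rises to a double bond, and C9-N7 drops to a single bond. The one group that is changed sits on C1, an atom that loses a bond: the 2-pyridyl member carries there a pyridine ring, attached through the ring carbon next to its nitrogen, and the propanoyl member carries a three-carbon acyl group, attached through its carbonyl carbon. Each product is an open chain with its atoms in the sequence C2, C9, N7, C1, with a methylene end at C2 and the changed group on C1.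

At 1.0 kcal/mol or less a gap counts as too close to call; the zero of both barriers is the reactant at its lowest located minimum; the barriers are given in electronic energy, all of them at B3LYP-D3(BJ)/def2-SVP; no structure is optimised anew in the solvent model: the geometries are the gas-phase ones.

The 2-pyridyl member's barrier stands at 27.6 kcal/mol and the propanoyl member's at 31.7 kcal/mol in the gas phase; between the two lies a gap of 4.1 kcal/mol, the 2-pyridyl member being the lower.

For the 2-pyridyl member the barrier in a conductor-like polarizable continuum model of toluene is 27.5 kcal/mol, for the propanoyl member it is 31.6 kcal/mol; the gap is 4.1 kcal/mol, and the lower barrier is the 2-pyridyl member's.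

The 2-pyridyl member's barrier moves by -0.1 kcal/mol from the gas phase to the conductor-like model of toluene, the propanoyl member's by -0.1 kcal/mol; the gap, the propanoyl member's barrier less the 2-pyridyl member's, stays at +4.1 kcal/mol: unchanged to the tenth.

Among 399 counted pairs that 336 reactions of the class form, the same change of medium moves a barrier by 0.2 kcal/mol in the median and a pair's gap by 0.2 kcal/mol, sizes without sign; eight of ten gaps move by 0.5 kcal/mol or less; among the 266 pairs with a called gap in the gas phase the order is the same in the conductor-like model of toluene for 256, the other way round for none and too close to call for 10; this pair is among those counted.

If a further pair of this class is in question, the gap in the gas phase carries over to the conductor-like model of toluene as it is, within 0.5 kcal/mol in eight cases of ten; a single barrier moves no further here than a gap: 0.2 kcal/mol in the median against 0.2 kcal/mol; what is counted is what the change of medium does to a pair's gap, not the error of the continuum model.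

For this pair the gap's move is 0.0 kcal/mol: within the 0.5 kcal/mol that covers eight cases of ten; the 2-pyridyl member has the lower barrier in the gas phase and in the conductor-like model of toluene alike: the order holds.

How often such an estimate holds was counted on some computed cases of the class; for further cases it may hold less often.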